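`c1ccc([N+:5](=[CH2:8])[O-:9])cc1.O=C[CH:3]=[CH2:2]`

On the page, both nitrones carry their varied group on N5, the middle atom between C8 and O9. The phenyl case is `[CH2:8]=[N+:5]([O-:9])c1ccccc1`, with the ring bonded straight to N5; the other is `[CH2:8]=[N+:5]([O-:9])CC(=O)OC`, with a (methoxycarbonyl)methyl group whose ester stands one saturated carbon away from N5. The partner in both is `[CH2:2]=[CH:3]C=O`, with a formyl group on C3 and a bare methylene end at C2. The reaction as drawn for the phenyl member is `c1ccc([N+:5](=[CH2:8])[O-:9])cc1.O=C[CH:3]=[CH2:2]>>O=C[C@@H:3]1[O:9][N:5](c2ccccc2)[CH2:8][CH2:2]1`. C8-C2 and O9-C3 are the two new bonds, a ring of five atoms closes, and C8-N5 and C2-C3 each drop to a single bond. N5 forms no new bond itself, and it is bonded to both C8 and O9, so the varied group sits next to the atoms that do.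

From these structures the forecaster reasoned that the ester would act only through the saturated carbon and would not conjugate with the C8-N5-O9 unit. It expected the phenyl ring to conjugate with the nitrone in the reactant and to give up part of that conjugation at the transition state as N5 turned pyramidal. The ring would also push against the alkene more than a methylene would in the endo geometry. The forecaster judged that these two costs would outweigh any help from the ring to the occupied orbital of the nitrone. It concluded that the (methoxycarbonyl)methyl member should have the lower barrier, and that a definite gap would separate the two.

For the energies, the level is ωB97M-V/def2-TZVP//B3LYP-D3(BJ)/def2-SVP in the gas phase, the energies are given in electronic energy and a barrier is counted from the separated molecules, unless something else is named. The members are compared by their endo transition states, and the exo ones are left out. The blind forecast that the (methoxycarbonyl)methyl member would have the lower barrier holds: the barrier in electronic energy above the separated molecules at ωB97M-V/def2-TZVP//B3LYP-D3(BJ)/def2-SVP in the gas phase for the (methoxycarbonyl)methyl member, 4.1 kcal/mol, is lower than that for the phenyl member, 5.8 kcal/mol. On the size of the difference, the blind forecast of 1.5 kcal/mol for the gap by which the (methoxycarbonyl)methyl member would lie below the other, both barriers taken in electronic energy above the separated molecules at ωB97M-V/def2-TZVP//B3LYP-D3(BJ)/def2-SVP in the gas phase, came out 0.2 kcal/mol too small, which counts as a hit. With the group on N5 changed, the barrier in electronic energy above the separated molecules at ωB97M-V/def2-TZVP//B3LYP-D3(BJ)/def2-SVP in the gas phase of the (methoxycarbonyl)methyl member lies 1.7 kcal/mol below that of the phenyl member.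

Now to the transition states themselves. Bond orders are Wiberg bond orders in the IAO basis and charges are IAO charges, at B3LYP-D3(BJ)/def2-SVP. The two new bonds, C8-C2 and O9-C3, are what a chemist checks in each member. C8-C2 is further along than O9-C3 at the transition state of the phenyl member. C8-C2 is further along than O9-C3 at the transition state of the (methoxycarbonyl)methyl member. The transition state is early in both members. Set against each other, the two members are about the same in the share of its change in bond order that C8-C2 has made, the share of its change in bond order that O9-C3 has made, the charge on C8, the charge on C2 and the charge on C3, all at the transition state.

O9 stands outside that list, and the calculation shows O9 with a charge of -0.42 e at the transition state of the phenyl member and O9 with a charge of -0.40 e at the transition state of the (methoxycarbonyl)methyl member.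

As for where the step ends, the reaction energy in electronic energy between the separate, relaxed molecules of the two sides at ωB97M-V/def2-TZVP//B3LYP-D3(BJ)/def2-SVP in the gas phase for the (methoxycarbonyl)methyl member, -34.6 kcal/mol, is higher than that for the phenyl member, -37.3 kcal/mol. On the level that gave the geometries, the barrier in electronic energy above the separated molecules at B3LYP-D3(BJ)/def2-SVP in the gas phase for the phenyl member, -2.1 kcal/mol, is higher than that for the (methoxycarbonyl)methyl member, -4.6 kcal/mol.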